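I look at the starting structure before anything else: `C[SiH:1](C)[C@H:6]1[CH:2]=[CH:8][CH:5]=[C:4]1c1ccccc1`. It is a five-membered ring of carbon atoms. C6 is the one saturated ring carbon, and it carries a hydrogen and the dimethylsilyl group, whose silicon is Si1. I go round the ring from C6: C2, C8, C5, C4, and back to C6. The drawn double bonds are C2-C8 and C4-C5. C4 carries the phenyl group. C2 carries a hydrogen. So C6 has two ring neighbours, and they are different carbons.

Where can the silicon go? I see two places to receive it, one on each side of C6. That is the fork.

Path 1 goes this way: `C[SiH:1](C)[C@H:6]1[CH:2]=[CH:8][CH:5]=[C:4]1c1ccccc1>>C[SiH:1](C)[C@@H:2]1[CH:6]=[C:4](c2ccccc2)[CH:5]=[CH:8]1`. Here Si1-C2 forms and Si1-C6 breaks. In the ring, C6-C4 rises to a double bond and C8-C5 rises to a double bond. C2-C8 drops to a single bond and C5-C4 drops to a single bond. In the product, `C[SiH:1](C)[C@H:2]1[CH:8]=[CH:5][C:4](c2ccccc2)=[CH:6]1`, C2 is the saturated ring carbon, and the phenyl group stays on a double bond, at C4.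

Path 2 goes the other way: `C[SiH:1](C)[C@H:6]1[CH:2]=[CH:8][CH:5]=[C:4]1c1ccccc1>>C[SiH:1](C)[C@@:4]1(c2ccccc2)[CH:6]=[CH:2][CH:8]=[CH:5]1`. Here Si1-C4 forms and Si1-C6 breaks. In the ring, C6-C2 rises to a double bond and C5-C8 rises to a double bond. C4-C5 drops to a single bond and C8-C2 drops to a single bond. In the product, `C[SiH:1](C)[C:4]1(c2ccccc2)[CH:6]=[CH:2][CH:8]=[CH:5]1`, C4 is the saturated ring carbon, and it carries both the phenyl group and the dimethylsilyl group.

Each path breaks one bond to silicon and forms one. The bond that breaks is the same on both. The receiving carbon is what differs.

What should the receiving carbon do to the barrier? The forecaster thought that path 1 would keep the phenyl group conjugated with the diene. The forecaster reasoned that path 2 would pull the phenyl group out of that conjugation and end in a quaternary carbon. It reasoned that the transition state of path 2 would inherit part of that penalty. The forecaster judged that any electronic help from the aryl group at the receiving carbon would be outweighed by that cost. The forecaster expected that path 1 would have the lower barrier. It guessed a size for the gap between the two barriers as well.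

Energies are given in electronic energy at ωB97M-V/def2-TZVP//B3LYP-D3(BJ)/def2-SVP in the gas phase, unless something else is named, and a barrier is counted from the reactant at its lowest located minimum. The blind forecast that path 1 would have the lower barrier holds: the barrier in electronic energy above the reactant at its lowest located minimum at ωB97M-V/def2-TZVP//B3LYP-D3(BJ)/def2-SVP in the gas phase on path 2, 15.5 kcal/mol, is higher than that on path 1, 13.2 kcal/mol. On the size of the gap, the blind forecast of 3.0 kcal/mol for the gap by which path 1 would lie below the other, both barriers taken in electronic energy above the reactant at its lowest located minimum at ωB97M-V/def2-TZVP//B3LYP-D3(BJ)/def2-SVP in the gas phase, came out 0.7 kcal/mol too large, which counts as a hit.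

Now I go to each saddle point and look at the two bonds to silicon. The bond orders are of Wiberg's kind, in the IAO basis, at B3LYP-D3(BJ)/def2-SVP. I take path 1 now. Its saddle point shows Si1-C2 at 2.18 Å and Si1-C6 at 2.18 Å at the transition state of path 1. Si1-C2 has made 50% of its change in bond order. Si1-C6 and Si1-C2 are about equally far along at the transition state of path 1.

Then path 2, where C4 receives the silicon. Its saddle point shows Si1-C4 at 2.23 Å and Si1-C6 at 2.21 Å at the transition state of path 2. Si1-C4 has made 50% of its change in bond order. At the transition state of path 2, Si1-C6 and Si1-C4 are about equally far along.

Where do the two saddle points stand on their paths? The transition state is central in both paths. And the bond that both paths break? The two paths are about the same in the Si1-C6 distance and the share of its change in bond order that Si1-C6 has made, all at the transition state.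

I commit to the energies now. Path 1 is favoured over path 2, of the paths computed, and the barrier in electronic energy above the reactant at its lowest located minimum at ωB97M-V/def2-TZVP//B3LYP-D3(BJ)/def2-SVP in the gas phase of path 2 lies 2.3 kcal/mol above that of path 1.

What about the two products? The reaction energy in electronic energy between the separate, relaxed molecules of the two sides at ωB97M-V/def2-TZVP//B3LYP-D3(BJ)/def2-SVP in the gas phase on path 1, 1.3 kcal/mol, is lower than that on path 2, 5.2 kcal/mol.

Last, I look at the barriers at the level of the geometries. The barrier in electronic energy above the reactant at its lowest located minimum at B3LYP-D3(BJ)/def2-SVP in the gas phase on path 1, 15.1 kcal/mol, is lower than that on path 2, 17.4 kcal/mol.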